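Let us start with what stands on the board. In `C[CH:4](N)[NH2:5]` the carbon C4 carries a methyl group, two amino groups and the hydrogen H4; one of those amino nitrogens is N5, and it holds H5. The partner `[H]/[N:1]=[N:2]\N` has a nitrogen-nitrogen double bond between N1 and N2. N1 bears a hydrogen, N2 bears an amino group.

Now we read the products. In `[H]/[N:5]=[C:4](\C)N` both H4 and H5 are gone from the carbon side, and in `N[NH:2][NH2:1]` they sit on the nitrogen chain. So two hydrogens change hands in the same step. C4-H4 breaks and N2-H4 forms. N5-H5 breaks and N1-H5 forms. C4-N5 rises to a double bond, and N2-N1 drops to a single bond. At the saddle point the reacting atoms N1, N2, H4, C4, N5 and H5 form a ring of six atoms. The methyl group and the other amino group on C4 stay as they are, and the amino group on N2 does too.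

We have one set of structures, the saddle point and the minima on both sides, optimised at B3LYP-D3(BJ)/def2-SVP. Every other level is a single point on those structures. What is open, then? How high is the climb to this saddle point? And how much does that number move when we change the level?

We need a convention here: unless something else is named, an energy here is an electronic energy at B3LYP-D3(BJ)/def2-SVP in the gas phase, and a barrier is counted from the separated molecules.

For the climb itself, with the saddle point and the minima on both sides kept as optimised at B3LYP-D3(BJ)/def2-SVP, the barrier in electronic energy above the separated molecules in the gas phase comes to 32.4 kcal/mol at B3LYP-D3(BJ)/def2-SVP, 37.7 kcal/mol at B3LYP/def2-SVP, 43.1 kcal/mol at M06-2X/def2-TZVP and 44.6 kcal/mol at ωB97M-V/def2-TZVP.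

The reaction energy comes next, in the same order of levels. At the level of the geometries the calculation gives a reaction energy in electronic energy between the separate, relaxed molecules of the two sides at B3LYP-D3(BJ)/def2-SVP in the gas phase that comes to -2.0 kcal/mol. Next we have a reaction energy in electronic energy between the separate, relaxed molecules of the two sides at B3LYP/def2-SVP//B3LYP-D3(BJ)/def2-SVP in the gas phase that comes to -2.3 kcal/mol. Then the calculation gives a reaction energy in electronic energy between the separate, relaxed molecules of the two sides at M06-2X/def2-TZVP//B3LYP-D3(BJ)/def2-SVP in the gas phase that comes to -4.3 kcal/mol. The fourth value is a reaction energy in electronic energy between the separate, relaxed molecules of the two sides at ωB97M-V/def2-TZVP//B3LYP-D3(BJ)/def2-SVP in the gas phase that comes to -3.8 kcal/mol.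

Now back to the barrier, and to how each level stands against the one that gave the geometries. Set against B3LYP-D3(BJ)/def2-SVP, B3LYP/def2-SVP//B3LYP-D3(BJ)/def2-SVP raises the barrier, counted from the separated molecules, by 5.3 kcal/mol, both in electronic energy in the gas phase. Set against B3LYP-D3(BJ)/def2-SVP, M06-2X/def2-TZVP//B3LYP-D3(BJ)/def2-SVP raises the barrier, counted from the separated molecules, by 10.7 kcal/mol, both in electronic energy in the gas phase. Set against B3LYP-D3(BJ)/def2-SVP, ωB97M-V/def2-TZVP//B3LYP-D3(BJ)/def2-SVP raises the barrier, counted from the separated molecules, by 12.2 kcal/mol, both in electronic energy in the gas phase.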